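The bonds to be made in `CC(=O)[C:8](C)=[N+:3]=[N-:9].C1CC[C:7](=[S:2])C1>>CC(=O)[C@:8]1(C)[N:3]=[N:9][C:7]2(CCCC2)[S:2]1` are C8-S2 and N9-C7. C8-N3 drops to a single bond, and S2-C7 drops to a single bond as well. C8 carries a methyl group and an acetyl group, and in the product it is also bonded to S2. C7 stays in its carbocycle of five atoms and becomes a member of a new ring of five atoms, made up of C8, N3, N9, C7 and S2. The formal charges on N3 and N9 are absent from the product. As drawn, from left to right, this step is a 1,3-dipolar cycloaddition of a diazo compound to a thiocarbonyl group.

The saddle point and the minima on both sides were optimised at B3LYP-D3(BJ)/def2-SVP, and every other level is a single point on those geometries. At the saddle point the reacting atoms form a ring of five atoms, and the carbonyl group on C8 is s-cis: its oxygen lies on the same side of its bond to C8 as the double bond C8-N3. How high is the barrier to this structure? How far does its value differ at B3LYP-D3(BJ)/6-31G(d), where the basis set changes, and at PBE0-D3(BJ)/def2-TZVP, where the name of the level changes in both parts? For the energies, the level is B3LYP-D3(BJ)/def2-SVP in the gas phase, the energies are given in electronic energy and a barrier is counted from the separated molecules, unless something else is named. Take the change of basis set: in electronic energy in the gas phase, the change from B3LYP-D3(BJ)/def2-SVP to B3LYP-D3(BJ)/6-31G(d)//B3LYP-D3(BJ)/def2-SVP moves the barrier, counted from the separated molecules, by 0.8 kcal/mol: the two values count as about the same. The remaining single point brings a shift of its own: in electronic energy in the gas phase, the change from B3LYP-D3(BJ)/def2-SVP to PBE0-D3(BJ)/def2-TZVP//B3LYP-D3(BJ)/def2-SVP raises the barrier, counted from the separated molecules, by 2.3 kcal/mol. The barriers themselves, in the same sequence of levels, are now in reach: with the saddle point and the minima on both sides kept as optimised at B3LYP-D3(BJ)/def2-SVP, the barrier in electronic energy above the separated molecules in the gas phase comes to 5.9 kcal/mol at B3LYP-D3(BJ)/def2-SVP, 6.7 kcal/mol at B3LYP-D3(BJ)/6-31G(d) and 8.2 kcal/mol at PBE0-D3(BJ)/def2-TZVP.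

One question remains, the energy between the two sides of the step. The optimised minima give a reaction energy that comes to -22.4 kcal/mol in electronic energy between the separate, relaxed molecules of the two sides at B3LYP-D3(BJ)/def2-SVP in the gas phase. The single point with the other basis set gives a reaction energy that comes to -22.9 kcal/mol in electronic energy between the separate, relaxed molecules of the two sides at B3LYP-D3(BJ)/6-31G(d)//B3LYP-D3(BJ)/def2-SVP in the gas phase. The remaining single point gives a reaction energy that comes to -26.1 kcal/mol in electronic energy between the separate, relaxed molecules of the two sides at PBE0-D3(BJ)/def2-TZVP//B3LYP-D3(BJ)/def2-SVP in the gas phase.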